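I start with the drawing: `C[CH2:9]\[CH:5]=[CH:8]/[CH:10]=[CH:7]\[CH:11]=[CH:2]\Cl>>C\[CH:9]=[CH:5]/[CH:8]=[CH:10]\[CH:7]=[CH:11]/[CH2:2]Cl`. C9 carries a methyl group and H9, and it is bonded to C5. At the other end of the chain, C2 carries the chlorine atom, and its neighbour is C11. Between C5 and C11 lie C8, C10 and C7. The double bonds stand at C5-C8, C10-C7 and C11-C2.

Now I read off the changes. H9 leaves C9 and ends up on C2. The H9-C9 bond breaks. The H9-C2 bond forms. C9-C5 rises to a double bond. C8-C10 rises to a double bond. C7-C11 rises to a double bond. C5-C8 drops to a single bond. C10-C7 drops to a single bond. C11-C2 drops to a single bond.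

As drawn, from left to right, this step is a [1,7]-sigmatropic hydrogen shift.

That settles the bonds. Three questions remain. How high is the saddle point? From where do I count it? What happens to the number when I change the level?

I fix my convention before I take any number. Energies are given in electronic energy at ωB97M-V/def2-TZVP//B3LYP-D3(BJ)/def2-SVP in the gas phase, unless something else is named, and a barrier is counted from the reactant at its lowest located minimum.

The calculation finds a 28.7 kcal/mol barrier in electronic energy above the reactant at its lowest located minimum at ωB97M-V/def2-TZVP//B3LYP-D3(BJ)/def2-SVP in the gas phase.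

Next I look at the zero. The path has a reactant end, and that minimum is a starting point of its own. Counted from there, the same saddle point has a 21.2 kcal/mol barrier in electronic energy above the minimum at the reactant end of the path at ωB97M-V/def2-TZVP//B3LYP-D3(BJ)/def2-SVP in the gas phase.

I keep that in mind and return to the lowest minimum. Now I hold the geometries and vary the level. The barrier in electronic energy above the reactant at its lowest located minimum in the gas phase, always with the saddle point and the minima on both sides as optimised at B3LYP-D3(BJ)/def2-SVP, comes to 23.1 kcal/mol at B3LYP-D3(BJ)/def2-SVP, 24.1 kcal/mol at B3LYP-D3(BJ)/6-31G(d), 25.1 kcal/mol at ωB97X-D/def2-SVP and 28.7 kcal/mol at ωB97M-V/def2-TZVP.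

I take each shift against the level of the geometry itself, one at a time. Going from B3LYP-D3(BJ)/def2-SVP to B3LYP-D3(BJ)/6-31G(d)//B3LYP-D3(BJ)/def2-SVP, in electronic energy in the gas phase, moves the barrier, counted from the reactant at its lowest located minimum, by 1.0 kcal/mol, which counts as about the same. I turn to the second comparison. Going from B3LYP-D3(BJ)/def2-SVP to ωB97X-D/def2-SVP//B3LYP-D3(BJ)/def2-SVP, in electronic energy in the gas phase, raises the barrier, counted from the reactant at its lowest located minimum, by 2.0 kcal/mol.

One question is left: where does the step lead?

The step has a reaction energy of -3.0 kcal/mol in electronic energy between the minima at the two ends of the path at B3LYP-D3(BJ)/def2-SVP in the gas phase.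

The path shows a reaction energy of -4.3 kcal/mol in electronic energy between the minima at the two ends of the path at ωB97M-V/def2-TZVP//B3LYP-D3(BJ)/def2-SVP in the gas phase.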